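`C[Si](C)(C)[N:3]=[N+:4]=[N-:1].CO[C:7](C)=[CH2:5]>>CO[C@:7]1(C)[N:1]=[N:4][N:3]([Si](C)(C)C)[CH2:5]1`

`C[Si](C)(C)[N:3]=[N+:4]=[N-:1].C[C:7](C)=[CH2:5]>>C[Si](C)(C)[N:3]1[N:4]=[N:1][C:7](C)(C)[CH2:5]1`

One class holds both reactions shown: taken from left to right as drawn, either one is a 1,3-dipolar cycloaddition of an azide to an alkene.

Both reactions start from the same azide, a chain of three nitrogens, N3, N4 and N1, with a trimethylsilyl group on N3. Each left-hand side pairs it with an alkene whose double bond runs from a methylene end, C5, to a carbon, C7, that carries a methyl group, one further group and no hydrogen. Each right-hand side holds a single molecule, built on a five-membered ring that runs N3, N4, N1, C7, C5 and back to N3. Two bonds are new there. N3-C5 forms between the silylated nitrogen and the methylene carbon, and N1-C7 forms between the terminal nitrogen and the substituted carbon. C5-C7 drops to a single bond, and N3-N4 drops to a single bond. The plus charge on N4 and the minus charge on N1 are gone from the drawing of the ring. The one group that is changed is that further group on C7: in the methoxy member it is a methoxy group, bound through its oxygen, and in the methyl member it is a methyl group. On the left-hand side it sits directly on C7, an atom whose bonds change. On the right-hand side it sits on that same atom, now a ring carbon bonded to N1 and C5.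

Neither the kind of energy nor the medium changes: each number is an electronic reaction energy in the gas phase; for both members the reaction energy is taken between the separate, relaxed molecules of the two sides, right-hand side less left-hand side; at neither level is a structure relaxed again: reactants and products stand as optimised at B3LYP-D3(BJ)/def2-SVP; lower means further towards the negative; at 1.0 kcal/mol or less apart, two reaction energies are too close to call.

Taken at B3LYP-D3(BJ)/def2-SVP, the reaction energy is -18.1 kcal/mol in the methoxy member's case and -20.9 kcal/mol in the methyl member's; the difference comes to 2.8 kcal/mol, and the lower value belongs to the methyl member.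

The reaction energies at B3LYP-D3(BJ)/def2-TZVP are -11.6 kcal/mol (the methoxy member) and -14.4 kcal/mol (the methyl member): a difference of 2.8 kcal/mol, and the methyl member lies lower.

On paper, the methyl member's reaction forwards and the methoxy member's backwards add up to an exchange, whose energy is the methyl member's reaction energy less the methoxy member's.

The shifts from B3LYP-D3(BJ)/def2-SVP to B3LYP-D3(BJ)/def2-TZVP are +6.5 kcal/mol (the methoxy member) and +6.5 kcal/mol (the methyl member): the difference stays at -2.8 kcal/mol, the same to the tenth.

From 505 reactions of this class 490 pairs were formed and counted: the median shift of a reaction energy is 6.8 kcal/mol in size, the median change of a difference 0.4 kcal/mol; eight in ten differences change by 0.9 kcal/mol or less; for the 350 pairs that can be ranked at B3LYP-D3(BJ)/def2-SVP, the ranking at B3LYP-D3(BJ)/def2-TZVP is the same in 299, reversed in 1 and too close to call in 50; this pair was itself counted.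

If a further pair from the class is to be judged, no correction is applied: the difference at B3LYP-D3(BJ)/def2-SVP is taken over at B3LYP-D3(BJ)/def2-TZVP, and eight times out of ten that misses by 0.9 kcal/mol or less; the lower member stays the lower in 299 of 350 pairs that can be ranked; single reaction energies are shifted at least twice as much, 6.8 kcal/mol against 0.4 kcal/mol in the median; what is measured is the change of level, not the error of either level.

The rule holds exactly here: the difference is the same to the tenth at both settings; the methyl member stays the lower member, at B3LYP-D3(BJ)/def2-SVP and at B3LYP-D3(BJ)/def2-TZVP.

How often such an estimate holds was counted on some computed cases of the class; for further cases it may hold less often.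

B3LYP-D3(BJ)/def2-TZVP puts the reaction energies too high: on the same geometries ωB97M-V/def2-TZVP gives -21.5 kcal/mol for the methoxy member and -24.2 kcal/mol for the methyl member.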